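`C[C:6]#[N+:5][CH2-:4].CN(C)C(=O)[C:1]#[N:7]`

A methyl group sits on C6 of `C[C:6]#[N+:5][CH2-:4]`, and C4 at the other end of that molecule is a methylene carbon with a formal negative charge. The nitrogen between them, N5, carries the formal positive charge and is joined to C6 by a triple bond. In `CN(C)C(=O)[C:1]#[N:7]` the dimethylamide group sits on C1, attached through its carbonyl carbon, and C1 is joined by a triple bond to N7, which has no other neighbour. The product side is `CN(C)C(=O)[C:1]1=[N:7][CH2:4][N:5]=[C:6]1C`. The step drawn here, read from left to right, is a 1,3-dipolar cycloaddition of a nitrile ylide to a nitrile. The left side holds two separate molecules: the charged three-atom chain and the neutral nitrile with its amide group. The right side holds one neutral molecule, built on a five-membered ring. Two bonds are new on the product side: C6-C1 forms between the carbon with the methyl group and the carbon with the amide group, and C4-N7 forms between the methylene carbon and the nitrile nitrogen. No link between two atoms is gone. C1-N7 is drawn triple on the left and double on the right, and the triple bond at N5 is likewise drawn double on the right. C4 stands in the ring as a methylene carbon between N5 and N7. Reaction energies are differences between the separate, relaxed molecules of the two sides; only the level of the energy changes: the geometries are those of B3LYP-D3(BJ)/def2-SVP; the energies are electronic, in the gas phase. For this step the calculation gives a reaction energy of -66.3 kcal/mol at B3LYP-D3(BJ)/def2-SVP and of -60.2 kcal/mol at B3LYP-D3(BJ)/def2-TZVP: the reaction energy shifts by +6.1 kcal/mol. For this class (39 counted steps), the shift has a median of +6.0 kcal/mol, eight of ten from +5.2 kcal/mol to +6.6 kcal/mol; this step, one of those counted, lies inside that span. As to a further step of the class, its reaction energy at B3LYP-D3(BJ)/def2-SVP plus 6.0 kcal/mol stands for the one at B3LYP-D3(BJ)/def2-TZVP; the margin is 0.8 kcal/mol (how far the span above reaches from its median); that margin is on the change of level alone. Worked on this step, -66.3 kcal/mol plus 6.0 kcal/mol makes -60.3 kcal/mol; at B3LYP-D3(BJ)/def2-TZVP the calculation gives -60.2 kcal/mol, 0.1 kcal/mol away, inside the margin. B3LYP-D3(BJ)/def2-TZVP puts this step's reaction energy too high: on the same geometries ωB97M-V/def2-TZVP gives -69.3 kcal/mol.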